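Student: How high is the barrier for this acetyl shift with ring closure, and what does its transition state look like?

Let us begin with what the forecaster could see, and what not. It had the two drawn structures, the reactant `C=[C:6](N[C:9](N)=[O:1])[C:5](C)=O` and the product `C=[C:6]1N[C:9]1(N)[O:1][C:5](C)=O`, and the list of bonds that change. It had no energy, no length and no bond order from any calculation.

Read the drawings yourself. In the reactant C6 carries a terminal methylene group, the acetyl carbon C5 and a nitrogen, and that nitrogen leads on to the urea carbon C9, which bears an amino group and the oxygen O1. In the product the acetyl group sits on O1. C5-C6 breaks, C5-O1 forms and C9-C6 forms. The last of these closes a ring of three atoms in the product, made of C6, the nitrogen and C9. C9-O1 drops to a single bond. At the transition state the reacting atoms C5, C6, C9 and O1 form a ring of four atoms.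

From these drawings the forecaster pictured the acetyl group swinging across from carbon to oxygen while the small ring closes, all in one cyclic shuffle. The forecaster reasoned that the product should lie well above the reactant, since it holds a three-membered ring whose carbon carries both an amino and an acyloxy group. The forecaster argued that a strong carbon-carbon bond would have to be given up and that no feature of the molecule would offset the cost. It therefore expected a very high barrier. The forecaster inferred from the costly product that the transition state should be product-like. The new carbon-oxygen bond was expected to be well advanced there. The new carbon-carbon bond should, in the forecaster's view, be substantially formed yet still elongated.

Now to the calculation, starting with the geometry of the saddle point. It is characterised by a single imaginary frequency of 651i cm-1. The ring-closing contact appears as C9-C6 at 1.86 Å at the transition state, against C9-C6 at 1.46 Å at the product end of the path. On that distance, the blind forecast of 1.95 Å for C9-C6 at the transition state is 0.09 Å longer than the calculated value and counts as a hit. The bond from the acetyl carbon to oxygen is found as C5-O1 at 1.55 Å, and the same bond stands as C5-O1 at 1.38 Å at the product end of the path. The blind forecast of 1.85 Å for C5-O1 at the transition state is 0.30 Å longer than the calculated value. The bond that is given up shows C5-C6 at 1.51 Å at the reactant end of the path and C5-C6 at 2.11 Å at the transition state.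

Next comes the cost, and here a convention is needed: the level is ωB97M-V/def2-TZVP//B3LYP-D3(BJ)/def2-SVP in the gas phase and the energies are given in electronic energy, unless something else is named; a barrier is counted from the minimum at the reactant end of the path. The product side comes with a reaction energy in electronic energy between the minima at the two ends of the path at ωB97M-V/def2-TZVP//B3LYP-D3(BJ)/def2-SVP in the gas phase that comes to 48.7 kcal/mol. For the climb itself the computed path has a barrier of 89.8 kcal/mol in electronic energy above the minimum at the reactant end of the path at ωB97M-V/def2-TZVP//B3LYP-D3(BJ)/def2-SVP in the gas phase. Set against this number, the blind forecast of 60.0 kcal/mol for the barrier in electronic energy above the minimum at the reactant end of the path at ωB97M-V/def2-TZVP//B3LYP-D3(BJ)/def2-SVP in the gas phase lies 29.8 kcal/mol under the calculated value.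

What remains is how far each bond has come at the saddle point. A word on the quantities: the charges are IAO charges and the bond orders are of Wiberg's kind, in the IAO basis, at B3LYP-D3(BJ)/def2-SVP. For the ring closure, C9-C6 has made 39% of its change in bond order at the transition state. For the acetyl transfer, C5-O1 has made 68% of its change in bond order, and C5-C6 has made 68% of its change in bond order. The urea carbon-oxygen bond appears as C9-O1 with a bond order of 1.14. Seen over the whole set, on average the three forming and breaking bonds stand at 58% of their change in bond order, and along the path the bonds change in one stage. As to where that places the saddle point on the path, the blind forecast that the transition state would be late does not hold: this is a central transition state.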